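At the reactant end of the path, two separate molecules are drawn, an organic azide and a terminal alkyne: `N#CCN=[N+]=[N-]` and `C#CCc1ccccc1OC`. With labels on the reacting atoms, the reaction as drawn is `N#CC[N:5]=[N+:9]=[N-:7].COc1ccccc1C[C:6]#[CH:2]>>COc1ccccc1C[c:6]1[n:5](CC#N)[n:9][n:7][cH:2]1`.

As drawn, from left to right, this step is a 1,3-dipolar cycloaddition of an azide to an alkyne.

In the azide, a chain of three nitrogens runs N5, N9, N7. N5 carries a methylene group, and that methylene carries the cyano group. N9 is the middle nitrogen, with the formal positive charge, and N7 is the end nitrogen, with the formal negative charge. In the alkyne, C2 is the terminal carbon and bears a hydrogen. C6 is the inner carbon and bears a methylene group that leads to a benzene ring, with a methoxy group on the neighbouring ring carbon.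

Two bonds form: N5-C6 and N7-C2. The product holds a five-membered ring of three nitrogens and two carbons. The ring also takes in N5-N9, N9-N7 and C6-C2, bonds that are already present in the two reactants. In the drawn product, the cyanomethyl group stands on N5, the side chain with the benzene ring stands on C6, and C2 still bears its hydrogen.

Following these atoms along the path takes energies and bond orders. The level is B3LYP-D3(BJ)/def2-SVP in the gas phase, the energies are given in electronic energy and a barrier is counted from the complex of the two partners, unless something else is named. By bond order is meant the Wiberg bond order in the IAO basis, by charge the IAO charge. How far apart are N5 and C6, and N7 and C2, near the start of the stretch, and at what energy? The point at 3% of the stretch of the path in which the bonds change has an electronic energy at B3LYP-D3(BJ)/def2-SVP in the gas phase of 11.6 kcal/mol above the complex of the two partners, with 2.48 Å for N5-C6 (bond order 0.07), 2.48 Å for N7-C2 (0.08).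

Where does the transition state lie? The transition state comes at 29% of the stretch of the path in which the bonds change.

How high is that transition state? The climb comes out as a 17.7 kcal/mol barrier above the complex of the two partners, in electronic energy at B3LYP-D3(BJ)/def2-SVP in the gas phase. Beside it stands a 22.6 kcal/mol barrier above the complex of the two partners, in electronic energy at ωB97M-V/def2-TZVP//B3LYP-D3(BJ)/def2-SVP in the gas phase.

How far have the bond changes come at the transition state? Judged by how far the bond changes have come at the transition state, 22% on average (under 40% early, over 60% late), the transition state is early; the per cent of the stretch says where it lies on the way, which is another measure. The path runs in one stage.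

On the product side of the transition state, what do N5 with C6 and N7 with C2 show? The point at 49% of the stretch of the path in which the bonds change has an electronic energy at B3LYP-D3(BJ)/def2-SVP in the gas phase of 10.9 kcal/mol above the complex of the two partners, with 2.06 Å for N5-C6 (bond order 0.48), 1.88 Å for N7-C2 (0.64). At 49% of that stretch the path is not yet at its end: the energy there lies 80.7 kcal/mol above the minimum at the product end of the path. The calculation finds a reaction energy of -69.8 kcal/mol between the minima at the two ends of the path, in electronic energy at B3LYP-D3(BJ)/def2-SVP in the gas phase.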